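The problem as set concerns one intramolecular step, `C/[C-:1]=C(\N)[N+:7](C)(C)[CH2:5]C>>C/[C:1](=C(\N)[N:7](C)C)[CH2:5]C`, in which an ethyl group bound through C5 to the quaternary nitrogen N7 in the reactant is bound to the carbon C1 in the product. How high is the barrier of this step, and where does its transition state lie between reactant and product? On the convention for the answer: the level is B3LYP-D3/TZVP in the gas phase and the energies are given in electronic energy, unless something else is named; a barrier is counted from the reactant as the data set optimised it on its own. The energies are the RGD1 data set's own, at B3LYP-D3/TZVP; the set assigned the saddle point to this reaction with a trained classifier and reports no path followed from it at a DFT level; bond orders and charges are ours, at B3LYP-D3(BJ)/def2-SVP on the data set's geometries.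

The solution begins with the drawn structures. In the reactant `C/[C-:1]=C(\N)[N+:7](C)(C)[CH2:5]C`, C1 carries a formal negative charge and a methyl group, and it is doubly bonded to a carbon that bears an amino group and N7. N7 carries a formal positive charge, two methyl groups and the ethyl group attached through C5. In the product `C[CH2:5]/[C:1](C)=C(/N)[N:7](C)C` neither formal charge remains. Two bonds change: C5-C1 forms and C5-N7 breaks. One carbon stands between C1 and N7, so the reacting atoms make up a ring of four atoms at the transition state.

The question of the barrier comes next. The forecaster reasoned that the removal of the charge separation and the exchange of a carbon-nitrogen bond for a carbon-carbon bond should place the product below the reactant. It reasoned also that a four-membered arrangement around a migrating saturated carbon should be electronically disfavoured, and that this should push the barrier up against the driving force. The calculation gives a barrier in electronic energy at B3LYP-D3/TZVP in the gas phase (above the reactant as the data set optimised it on its own) that comes to 31.9 kcal/mol. On the barrier: the blind forecast of 30.0 kcal/mol for the barrier in electronic energy at B3LYP-D3/TZVP in the gas phase (above the reactant as the data set optimised it on its own) lies 1.9 kcal/mol under the calculated value and counts as a hit. For the balance between the two sides the calculation gives a -68.4 kcal/mol reaction energy in electronic energy at B3LYP-D3/TZVP in the gas phase (between the molecules of the two sides, each as the data set optimised it on its own). For the way back the calculation gives a reverse barrier in electronic energy at B3LYP-D3/TZVP in the gas phase (above the product as the data set optimised it on its own) that comes to 100.3 kcal/mol.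

Then the geometry of the saddle point. The forecaster pictured the primary migrating carbon as weakly bound between its two partners, with partial radical or cationic character. It expected the breaking bond to be stretched beyond its normal length and the forming contact to be long as well. The forecaster argued that the driving force should tilt the saddle point toward the reactant, so that C5 would sit somewhat closer to N7 than to C1. The calculation gives lengths of 2.42 Å for C5-C1 and 2.06 Å for C5-N7 at the transition state. On the forming bond: the forecast of 2.25 Å for C5-C1 is 0.17 Å shorter than the calculated value. On the breaking bond: the forecast of 2.10 Å for C5-N7 is 0.04 Å longer than the calculated value and counts as a hit.

The last question is the position of the transition state, which calls for bond orders; by bond order is meant the Wiberg bond order in the IAO basis, by charge the IAO charge, at B3LYP-D3(BJ)/def2-SVP on the data set's geometries. The saddle point shows C5-C1 with a bond order of 0.41 at the transition state and C5-N7 with a bond order of 0.42. As shares of the whole change, C5-C1 has made 39% of its change in bond order, and C5-N7 has made 56% of its change in bond order. Averaged over both, the two forming and breaking bonds have made 47% of their change in bond order on average. On that measure the saddle point is central. The charges at the three reacting atoms are -0.30 e on C1 at the transition state, -0.13 e on C5 and -0.08 e on N7.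

In short: a barrier of 31.9 kcal/mol in electronic energy at B3LYP-D3/TZVP in the gas phase (above the reactant as the data set optimised it on its own); a central transition state.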